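The bonds to make and break come straight off `C=C(C)[C:8](O)([C-:7]=[NH2+:9])[CH2:4]O>>C=C(C)/[C:8](O)=[C:7](\[NH2:9])[CH2:4]O`: C4-C7 has to form and C4-C8 has to break. The bonds that change in this step: a carbon-carbon bond forms, a carbon-carbon bond breaks, a carbon-carbon single bond becomes a double bond and a carbon-nitrogen double bond becomes a single bond; the members of its class, steps that start from one molecule, drawn from a public data set and recomputed here, share this pattern. In the steps of one class the same bonds change and the same ones share an atom; the members have at most 10 non-hydrogen atoms.

Note to self on the reactant: it is one open-chain molecule, neutral overall, with two formal charges on adjacent atoms. C8 is a saturated carbon with four non-hydrogen neighbours: a hydroxyl oxygen, an isopropenyl group, C4 and C7. C7 is the odd atom here. It has just two neighbours, C8 and N9, carries no hydrogen and is drawn with a formal negative charge. N9 has two hydrogens, a formal positive charge and a double bond to C7. C4 is a methylene carbon with a hydroxyl group on it, and it is the atom that migrates: the hydroxymethyl group shifts from C8 to the neighbouring C7. In the same step C8-C7 rises to a double bond and C7-N9 drops to a single bond. At the saddle point C4, C7 and C8 form a three-membered ring, and N9 lies outside it. New in the product, `C=C(C)/[C:8](O)=[C:7](\[NH2:9])[CH2:4]O`, is the double bond between C7 and C8: C7 now bears an amino group and the hydroxymethyl group, C8 the hydroxyl and isopropenyl groups, with both formal charges gone.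

Barriers from the minimum at the reactant end of the path, in electronic energy, in the gas phase, on geometries optimised at B3LYP-D3(BJ)/def2-SVP. Between B3LYP-D3(BJ)/def2-SVP and ωB97M-V/def2-TZVP this step's barrier moves by +4.9 kcal/mol: from 27.1 kcal/mol to 32.0 kcal/mol. The 137 steps of its class computed alike show +3.5 kcal/mol in the median for that change, eight of ten between +1.8 kcal/mol and +5.4 kcal/mol: this step lies inside that span. What carries over to a next step computed alike is the barrier at B3LYP-D3(BJ)/def2-SVP plus the class's median, with an allowance of 1.9 kcal/mol, as an estimate of the barrier at ωB97M-V/def2-TZVP: eight of ten or more of the counted steps lay inside. Taken as it is, this step's barrier at B3LYP-D3(BJ)/def2-SVP misses the one at ωB97M-V/def2-TZVP by 4.9 kcal/mol; adding the median gives 30.6 kcal/mol and leaves 1.4 kcal/mol: within the allowance. This step belongs to the 137 steps counted.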